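`C/[C:2]([CH3:4])=[CH:3]/[CH:9]=[N:7]/c1ccncc1>>C[C:2](=[CH2:4])/[CH:3]=[CH:9]\[NH:7]c1ccncc1`

Two methyl groups sit on C2 of the reactant, and one of them is C4, which carries the hydrogen H4. C2 is doubly bonded to C3, and C3 is joined by a single bond to C9. C3 and C9 each carry one hydrogen and no other group. C9 is doubly bonded to N7, the nitrogen of an imine, and N7 carries a pyridine ring, attached through the ring carbon opposite the ring nitrogen. The reacting atoms make up an open chain of four carbons and one nitrogen, with C4 at one end and N7 at the other. In the single step drawn, the H4-C4 bond breaks and the H4-N7 bond forms, carrying the hydrogen from the methyl carbon to the nitrogen. Along the chain, C4-C2 rises to a double bond, C2-C3 drops to a single bond, C3-C9 rises to a double bond and C9-N7 drops to a single bond. The product is a diene with a methylene end at C4, and its N7 is now an amine nitrogen bearing the former H4.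

The numbers of 38 reactions of our own computing, each, as drawn, a [1,5] sigmatropic shift of hydrogen from a methyl group, cis to the imine carbon and facing the lone pair of nitrogen, to the nitrogen of a 1-azadiene, giving a dienamine, stand together on a card (a summary in numbers, counted over reactions of one class) of this reaction's class; they all start from an aldimine of 3-methylbut-2-enal with a carbon group on nitrogen or an N-methyl aldimine of a 2-substituted 3-methylbut-2-enal. Electronic energies throughout, at ωB97M-V/def2-TZVP//B3LYP-D3(BJ)/def2-SVP in the gas phase; barriers are measured from the minimum at the reactant end of the path. From 28.1 kcal/mol to 29.5 kcal/mol run the middle eight tenths of the card's barriers; the median of all is 28.9 kcal/mol. Tried on its own members, each left out in turn, the median of the others misses the calculated barrier by 0.5 kcal/mol on the mean; 100% of these estimates lie within two kcal/mol. The card's estimate for this reaction, made without it, comes to 29.0 kcal/mol. 28.6 kcal/mol is the barrier from this reaction's own calculation. Among the card's barriers this one lies inside the span that holds eight of ten. At 0.4 kcal/mol too high, the estimate's miss is about as large as the card's mean error of 0.5 kcal/mol. At the saddle point, H4-N7 spans 1.31 Å to 1.33 Å over the card's middle eight tenths, is estimated at 1.32 Å and calculated at 1.33 Å; H4-C4 spans 1.39 Å to 1.41 Å over the card's middle eight tenths, is estimated at 1.40 Å and calculated at 1.40 Å.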